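The groups next to the metal open this step: `[Rh+2:4]<-1<-2<-3<-4(<-[c]5([c]1(C)[c]2([c-]4([c]53C)C)C)C)(<-[n:1]1c(-c2c(oc(C)[cH:3]2)C)ccnc1[NH:2]c1ccc(cc1)CC)[O:5]C(C)=[O:6]>>[Rh+2:4]1<-2<-3<-4<-5(<-[O:5]=C(C)[OH:6])(<-[c]6([c-]2(C)[c]5([c]3([c]46C)C)C)C)<-[n:1]2c(nccc2-c2[c:3]1c(C)oc2C)[NH:2]c1ccc(CC)cc1`. In the starting complex Rh4 bears pentamethylcyclopentadienyl and acetate. A further neighbour is N1, a ring nitrogen of a pyrimidine. One carbon beside N1 bears a furan with methyl groups on both carbons flanking its oxygen; the other carbon beside N1 bears an amino nitrogen that holds H2 and a phenyl ring with an ethyl group opposite the nitrogen. Acetate sits on Rh4 through O5, and O6 is its second oxygen, bonded to no metal. The neural network potential OrbMol v2 supplied both geometries and energies. H3 sits on C3, the furan carbon that carries no methyl group and stands next to the carbon joined to the pyrimidine. The drawing shows a metalation of an aromatic carbon by rhodium, with the proton passed to a bound carboxylate. As drawn, Rh4-C3 and H3-O6 form, and C3-H3 breaks. The new bond to the metal completes a five-membered ring through N1, a pyrimidine carbon and two furan carbons, and the acetate ends as acetic acid, still held on Rh4 through O5. The drawing leaves it out, but at the start C3 is in contact with Rh4. The system is a cation with one charge, taken without a counterion.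

The drawing leaves several things open. How far has the metal come onto C3 at the transition state? Where does the moving hydrogen stand at that point? Do the other contacts on Rh4 hold? Does H2 stay beside O5?

Rh4-C3 is 2.19 Å at the saddle, against 2.50 Å in the first minimum and 2.05 Å in the second minimum. C3-H3 goes from 1.08 Å in the first minimum to 1.32 Å at the transition state. H3-O6 is 1.32 Å in the transition structure and 0.99 Å in the second minimum. The angle C3-H3-O6 is 172° in the transition structure. Rh4-O5 passes from 2.07 Å through 2.12 Å in the transition structure to 2.19 Å. Rh4-N1 moves from 2.14 Å in the first minimum to 2.12 Å at the saddle and to 2.12 Å in the second minimum. The angle O5-Rh4-C3 is 99° in the transition state. The angle N1-Rh4-C3 runs from 77° at the saddle point to 78° in the second minimum. At the saddle point H2···O5 is 2.0 Å; it is 2.0 Å in the first minimum and 2.3 Å in the second minimum.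

What does the passage cost, and from which form is it counted? OrbMol v2 imitates ωB97M-V/def2-TZVPD; a small network taught at this level on like steps corrected its electronic energies. Zero-point energy is missing from the electronic energies, while a hydrogen moves in this step. Values are gas-phase electronic energy, measured from the starting form. The step carries an 11.4 kcal/mol barrier. The barrier is that of a single starting conformer. The barrier is counted from the form with a free carboxylate arm, not from the chelate. How do the two ends of the step compare? The end minus the start comes to 0.2 kcal/mol, and the two count as level.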